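`C[N:4]1C[CH:7]1[N:2]=[C:6]=O`

The question is how high the barrier of this rearrangement stands in two kinds of calculation, where it lies among the steps of its class, and what that allows for a next step.

A methyl group sits on N4 and an isocyanate group on C7 in the step `C[N:4]1C[CH:7]1[N:2]=[C:6]=O>>C[N:4]1C[CH:7]=[N:2][C:6]1=O`. A carbon-nitrogen bond forms, a carbon-nitrogen bond breaks, a carbon-nitrogen single bond becomes a double bond and a carbon-nitrogen double bond becomes a single bond: this step and the other members of its class, steps that start from one molecule, taken from a public data set and computed anew, share this pattern of bonds. Of a structure only the changing bonds, and which of them have an atom in common, decide on membership; 10 non-hydrogen atoms is the largest member's size.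

The reactant `C[N:4]1C[CH:7]1[N:2]=[C:6]=O` is a three-membered ring of N4, C7 and a methylene carbon. N4 holds three carbons as drawn: the methyl carbon, the methylene carbon and C7. C7 carries one hydrogen and N2, the nitrogen of the isocyanate group, whose central carbon C6 bears the oxygen. C6 stands three bonds from N4 along the chain through N2 and C7. In the step, N4-C6 forms and N4-C7 breaks. C6-N2 drops to a single bond and C7-N2 rises to a double bond. At the saddle point the reacting atoms N4, C7, N2 and C6 form a ring of four atoms. The product `C[N:4]1C[CH:7]=[N:2][C:6]1=O` is a five-membered ring of N4, C6, N2, C7 and the methylene carbon, in which C6 now bears N4, N2 and the carbonyl oxygen, and C7 is an imine carbon.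

Barriers from the minimum at the reactant end of the path, in electronic energy, in the gas phase, on geometries optimised at B3LYP-D3(BJ)/def2-SVP. -0.9 kcal/mol: by so much this step's barrier moves from B3LYP/def2-SVP, 41.2 kcal/mol, to B3LYP-D3(BJ)/def2-SVP, 40.3 kcal/mol. The class's own record, 116 steps computed alike: a median move of -0.7 kcal/mol, eight of ten from -2.3 kcal/mol to 0.0 kcal/mol: this step lies inside that span. The class moves by -0.7 kcal/mol in the median, by less than its allowance; on a single step the median may help or not; what carries over to a next step computed alike is the barrier at B3LYP/def2-SVP plus the class's median, with an allowance of 1.6 kcal/mol, as an estimate of the barrier at B3LYP-D3(BJ)/def2-SVP: it held in eight of ten or more of these steps. This step's own barriers, 41.2 kcal/mol at B3LYP/def2-SVP and 40.3 kcal/mol at B3LYP-D3(BJ)/def2-SVP, differ by 0.9 kcal/mol; the sum with the median, 40.5 kcal/mol, is 0.2 kcal/mol off, within the allowance. This step belongs to the 116 steps counted.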